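In `COC(=O)[c:8]1c(=O)o[cH:3][cH:2][cH:6]1.COC(=O)O[CH:4]=[CH2:1]>>COC(=O)O[C@@H:4]1[C@@:8]2(C(=O)OC)C(=O)O[C@H:3]([CH:2]=[CH:6]2)[CH2:1]1` the bonds to be made are C8-C4 and C3-C1. As drawn, from left to right, this step is a Diels-Alder reaction of a 2-pyrone with an alkene. The pyrone `COC(=O)[c:8]1[cH:6][cH:2][cH:3]oc1=O` is a six-membered ring of C8, C6, C2, C3, a ring oxygen and a ring carbonyl carbon. C3 carries one hydrogen and is bonded to the ring oxygen. C8 carries a methyl ester group and stands next to the ring carbonyl carbon. C6 and C2 each carry one hydrogen. In the ring as drawn, C8-C6 and C2-C3 are the double bonds, and C6-C2 is the single bond between them. The alkene `[CH2:1]=[CH:4]OC(=O)OC` has two carbons: C4 carries one hydrogen and the oxygen of a methyl carbonate group, and C1 is a methylene end. The new bonds join C8 to the carbon that bears the carbonate oxygen, and C3 to the methylene end. The product `COC(=O)O[C@H:4]1[CH2:1][C@H:3]2[CH:2]=[CH:6][C@:8]1(C(=O)OC)C(=O)O2` is a bridged bicyclic lactone with C8 and C3 as its bridgeheads. Three bridges of two atoms each run between them: C4 with C1, C6 with C2, and the ring carbonyl carbon with the ring oxygen. No bond is lost outright: C8-C6, C2-C3 and C4-C1 each drop to a single bond. C6-C2 rises to a double bond. The geometries come from B3LYP-D3(BJ)/def2-SVP and stay the same at both levels; electronic energies in the gas phase are used throughout; reaction energies are differences between the separate, relaxed molecules of the two sides. At B3LYP-D3(BJ)/def2-SVP this step's reaction energy is -26.8 kcal/mol; at B3LYP-D3(BJ)/def2-TZVP it is -19.9 kcal/mol: a shift of +6.9 kcal/mol. Over 317 counted steps of this class, the same change of level shifts the reaction energy by +7.0 kcal/mol in the median, by +6.2 kcal/mol to +8.4 kcal/mol in eight of ten; among those counted, this step lies inside that span. With a further step of this class in hand, its reaction energy at B3LYP-D3(BJ)/def2-SVP plus 7.0 kcal/mol stands for the one at B3LYP-D3(BJ)/def2-TZVP, give or take 1.4 kcal/mol, as far as that span reaches from the median; what the margin covers is the shift's spread among the counted steps, not the error of either level. For this step the rule yields -26.8 kcal/mol plus 7.0 kcal/mol, that is -19.8 kcal/mol; the value computed at B3LYP-D3(BJ)/def2-TZVP is -19.9 kcal/mol; 0.1 kcal/mol apart, inside the margin. With the geometries unchanged, a better level, ωB97M-V/def2-TZVP, gives this step a reaction energy of -32.7 kcal/mol.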